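`C[CH:1](C)[O:9][CH:4](CN)[OH:7]`

How far, and which way, is the barrier of this step corrected, and what margin does that leave for a further step of its class? The ring of four atoms in which the bonds change, C1, O9, C4 and O7, stands at the saddle point of the step `C[CH:1](C)[O:9][CH:4](CN)[OH:7]>>NC[CH:4]=[O:9].C[CH:1](C)[OH:7]`. The class of this step gathers steps that start from one molecule, drawn from two public data sets and recomputed at one level, in each of which, as here, a carbon-oxygen bond forms, two carbon-oxygen bonds break and a carbon-oxygen single bond becomes a double bond. The sorting looks at the changing bonds and at which of them share an atom, at nothing beyond in the molecule; the members hold up to 10 non-hydrogen atoms.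

The reactant is one open-chain, uncharged molecule, a hemiacetal. Its carbon C4 bears a hydrogen, an aminomethyl group, the hydroxyl oxygen O7 and the ether oxygen O9. O9 links C4 to C1, the secondary carbon of an isopropyl group, and C1 carries two methyl groups and a hydrogen. The aminomethyl group ends in a primary amino group on its methylene carbon, and C1 bears no oxygen other than O9.

In the step, C1-O9 breaks and O7-C4 breaks, while C1-O7 forms between the isopropyl carbon and the hydroxyl oxygen. C4-O9 rises to a double bond. The products are two separate molecules. O9 is now the carbonyl oxygen of the aldehyde `NC[CH:4]=[O:9]`, in which C4 bears the hydrogen and the aminomethyl group. O7, with its hydrogen, is now the oxygen of the alcohol `C[CH:1](C)[OH:7]`, bonded to C1.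

In this class one molecule passes through the saddle point; level, geometries and harmonic frequencies: B3LYP-D3(BJ)/def2-SVP; an ideal gas, 298.15 K, 1 atm; barriers count from the minimum at the reactant end of the path. Three terms lead from the electronic barrier to the free energy of activation: zero-point energy, thermal enthalpy, and minus the temperature times the entropy, each as a change. For this step the calculation gives 72.6 kcal/mol in electronic energy and 69.7 kcal/mol in free energy: its correction is -2.9 kcal/mol. In the 110 steps counted for this class the median correction is -2.1 kcal/mol, four in five from -3.4 kcal/mol to -0.9 kcal/mol; this step's correction lies inside that range. A margin of 1.3 kcal/mol around the electronic barrier less 2.1 kcal/mol took in at least four in five of these steps: keep it for a further step. Applied here the rule yields 70.5 kcal/mol, the calculation 69.7 kcal/mol; that leaves 0.8 kcal/mol, which is inside the margin.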